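Notes to self on the nitrite-to-nitro shift. What the forecaster could see: the two drawn structures, the list of bonds that change, and the level and medium that would be used. What it could not see: any energy, any length, any bond order from the calculation.

The structures come first. The reactant is `C=[C:6]=[N:3][C:2](C)(O)[O:8][N:4]=[O:9]` and the product is `C=[C:6]([N+:4](=[O:9])[O-:8])/[N:3]=[C:2](\C)O`. In the reactant, C2 carries a methyl group, a hydroxyl group, the nitrogen N3 and the oxygen O8. O8 is bonded to N4, and N4 holds O9 by a double bond. N3 is doubly bonded to C6, and C6 is doubly bonded to a terminal methylene carbon. In the product the bond N4-C6 is a new bond, and C2-O8 is lost. C6-N3 drops to a single bond as drawn. C2-N3 rises to a double bond as drawn. The reacting atoms C6, N3, C2, O8 and N4 make a ring of five atoms at the transition state.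

Now the forecast. The forecaster pictured a single cyclic shift, in which the nitrogen would swing over to the central carbon of the cumulated system while the oxygen would leave C2. It reasoned that the hydroxyl group and the nitrogen on C2 should support positive character there as the oxygen departs. It thought that the two oxygens could take up negative charge as the nitro group takes shape. The forecaster judged the reactant to be high in energy and expected the product to be much the more stable side. The forecaster concluded that a step with such a driving force should have an early transition state. It expected the breaking bond to be stretched only somewhat from its starting length, and it expected the forming bond to be still long. For the barrier, the forecaster argued that shifts of this kind should cost a moderate amount, and that the hydroxyl group on C2 and the character of C6 should bring the cost down.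

Now the calculation, geometry to begin with. The saddle point shows 2.13 Å for N4-C6 and 1.78 Å for C2-O8 at the transition state. For reference, the ends of the path have C2-O8 at 1.45 Å at the reactant end of the path and N4-C6 at 1.52 Å at the product end of the path. The saddle point has a single imaginary frequency of 361i cm-1. As for the motion in that mode, of the stretching of the two forming and breaking bonds in the imaginary mode, C2-O8 makes up 77%. On the course of the path, along the path the bonds change in one stage.

A convention for what comes next: the charges are IAO charges and the bond orders are of Wiberg's kind, in the IAO basis, at B3LYP-D3(BJ)/def2-SVP. The calculation gives a bond order of 0.25 for N4-C6 at the transition state and a bond order of 0.50 for C2-O8. Expressed as progress, on average the two forming and breaking bonds stand at 35% of their change in bond order. The charges speak to the forecaster's idea of polarization. On the carbon that gives up the oxygen the calculation puts 0.51 e on C2 at the reactant end of the path and 0.50 e on C2 at the transition state. On the departing oxygen it puts -0.30 e on O8 at the reactant end of the path and -0.31 e on O8 at the transition state.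

Energies now, with their convention: barriers are counted from the minimum at the reactant end of the path; unless something else is named they are given in electronic energy, in the gas phase, at M06-2X/def2-TZVP//B3LYP-D3(BJ)/def2-SVP. The calculation gives a barrier of 20.9 kcal/mol in electronic energy above the minimum at the reactant end of the path at M06-2X/def2-TZVP//B3LYP-D3(BJ)/def2-SVP in the gas phase. Across the levels, the same saddle point gives a barrier in electronic energy above the minimum at the reactant end of the path in the gas phase of 14.2 kcal/mol at B3LYP-D3(BJ)/def2-SVP, 19.2 kcal/mol at ωB97M-V/def2-TZVP and 20.9 kcal/mol at M06-2X/def2-TZVP. For the whole step the calculation gives a reaction energy of -13.5 kcal/mol in electronic energy between the minima at the two ends of the path at M06-2X/def2-TZVP//B3LYP-D3(BJ)/def2-SVP in the gas phase.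

The verdicts, one guess at a time. On the position of the saddle point: the blind forecast that the transition state would be early holds: the saddle point is early. On the forming bond: the blind forecast of 2.25 Å for N4-C6 at the transition state came out 0.12 Å too long, which counts as a hit. On the breaking bond: the forecast of 1.85 Å for C2-O8 came out 0.07 Å too long, which counts as a hit. On the barrier: the blind forecast of 22.0 kcal/mol for the barrier in electronic energy above the minimum at the reactant end of the path at M06-2X/def2-TZVP//B3LYP-D3(BJ)/def2-SVP in the gas phase came out 1.1 kcal/mol too high, which counts as a hit.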